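Let us begin with the drawing, `C/[N:1]=[C:7](\c1ccc(-c2ccccc2)cc1)[N:2]=[N+:6]=[N-:8]>>C[n:1]1[c:7](-c2ccc(-c3ccccc3)cc2)[n:2][n:6][n:8]1`. On the left, N1 carries a methyl group and is doubly bonded to C7. C7 carries the biphenyl group and, through N2, the azide chain of N2, N6 and N8, with a formal positive charge on N6 and a formal negative charge on N8. The terminal atom N8 and the imine nitrogen N1 are the two ends we have to join. On the right, the new bond N1-N8 forms. The ring of the product has five atoms, four of them nitrogen, and the biphenyl group stays on its one carbon.

The step drawn here, read from left to right, is an azide-tetrazole ring closure.

How high is the saddle point of this step? And when we say "the barrier", which number do we mean? What happens to that number as we change the kind of energy, then the level, then the medium?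

Before any number goes on the board, we fix the convention. Energies are given in electronic energy at ωB97M-V/def2-TZVP//B3LYP-D3(BJ)/def2-SVP in the gas phase, unless something else is named, and a barrier is counted from the reactant at its lowest located minimum.

For this step, the calculation finds a barrier in electronic energy above the reactant at its lowest located minimum at ωB97M-V/def2-TZVP//B3LYP-D3(BJ)/def2-SVP in the gas phase that comes to 13.8 kcal/mol. Now we go from one kind of energy to the next. With zero-point energy included, we have a barrier in electronic energy with zero-point energy above the reactant at its lowest located minimum at ωB97M-V/def2-TZVP//B3LYP-D3(BJ)/def2-SVP in the gas phase that comes to 13.4 kcal/mol. Enthalpy brings us to a barrier in enthalpy above the reactant at its lowest located minimum at ωB97M-V/def2-TZVP//B3LYP-D3(BJ)/def2-SVP in the gas phase that comes to 12.9 kcal/mol.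

The free energy of activation is the free-energy difference between the saddle point and the reactant, the quantity that transition state theory places in the exponent of the rate constant. The harmonic treatment gives a barrier in free energy (harmonic, 1 atm) above the reactant at its lowest located minimum at ωB97M-V/def2-TZVP//B3LYP-D3(BJ)/def2-SVP in the gas phase that comes to 14.1 kcal/mol. Treating the low modes after Grimme, we write a barrier in free energy (low modes after Grimme, 1 atm) above the reactant at its lowest located minimum at ωB97M-V/def2-TZVP//B3LYP-D3(BJ)/def2-SVP in the gas phase that comes to 13.9 kcal/mol. We change the standard state next, and the harmonic treatment gives a barrier in free energy (harmonic, 1 M) above the reactant at its lowest located minimum at ωB97M-V/def2-TZVP//B3LYP-D3(BJ)/def2-SVP in the gas phase that comes to 14.1 kcal/mol. With the low modes after Grimme again, we arrive at a barrier in free energy (low modes after Grimme, 1 M) above the reactant at its lowest located minimum at ωB97M-V/def2-TZVP//B3LYP-D3(BJ)/def2-SVP in the gas phase that comes to 13.9 kcal/mol.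

Now we keep the geometries and change the level. On the geometries optimised at B3LYP-D3(BJ)/def2-SVP, the saddle point's and those of the minima on both sides, the barrier in electronic energy above the reactant at its lowest located minimum in the gas phase comes to 13.0 kcal/mol at B3LYP-D3(BJ)/def2-SVP, 11.5 kcal/mol at B3LYP-D3(BJ)/6-31G(d), 13.7 kcal/mol at B3LYP-D3(BJ)/def2-TZVP, 14.2 kcal/mol at ωB97X-D/6-311+G(d,p) and 13.8 kcal/mol at ωB97M-V/def2-TZVP. We take these one at a time against the level of the geometry. Going from B3LYP-D3(BJ)/def2-SVP to B3LYP-D3(BJ)/6-31G(d)//B3LYP-D3(BJ)/def2-SVP, in electronic energy in the gas phase, lowers the barrier, counted from the reactant at its lowest located minimum, by 1.5 kcal/mol. Next on the board, going from B3LYP-D3(BJ)/def2-SVP to B3LYP-D3(BJ)/def2-TZVP//B3LYP-D3(BJ)/def2-SVP, in electronic energy in the gas phase, moves the barrier, counted from the reactant at its lowest located minimum, by 0.7 kcal/mol, which counts as about the same. And for the remaining comparison, going from B3LYP-D3(BJ)/def2-SVP to ωB97X-D/6-311+G(d,p)//B3LYP-D3(BJ)/def2-SVP, in electronic energy in the gas phase, raises the barrier, counted from the reactant at its lowest located minimum, by 1.2 kcal/mol.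

The medium comes at the end of this walk, with four continuum treatments. The first two take up one solvent. Going from the gas phase to a conductor-like polarizable continuum model of toluene at B3LYP-D3(BJ)/def2-SVP, in electronic energy, moves the barrier, counted from the reactant at its lowest located minimum, by 0.3 kcal/mol, which counts as about the same. With the second model of that solvent, going from the gas phase to the SMD (solvation model based on density) continuum model of toluene at B3LYP-D3(BJ)/def2-SVP, in electronic energy, moves the barrier, counted from the reactant at its lowest located minimum, by 1.0 kcal/mol, which counts as about the same. The other solvent comes next. Going from the gas phase to a conductor-like polarizable continuum model of acetonitrile at B3LYP-D3(BJ)/def2-SVP, in electronic energy, moves the barrier, counted from the reactant at its lowest located minimum, by 0.6 kcal/mol, which counts as about the same. And with its second model, going from the gas phase to the SMD (solvation model based on density) continuum model of acetonitrile at B3LYP-D3(BJ)/def2-SVP, in electronic energy, lowers the barrier, counted from the reactant at its lowest located minimum, by 1.3 kcal/mol.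

Where does the step lead? It ends with a reaction energy in electronic energy between the minima at the two ends of the path at ωB97M-V/def2-TZVP//B3LYP-D3(BJ)/def2-SVP in the gas phase that comes to -23.5 kcal/mol. It also carries a reaction energy in electronic energy between the minima at the two ends of the path at B3LYP-D3(BJ)/def2-SVP in the gas phase that comes to -18.2 kcal/mol.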